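Trust nothing yet but the drawing, and begin at the reactant end, where two separate molecules stand. The step as drawn is `COC(=O)[N:8]=[N+:9]=[N-:6].COC[CH:5]=[C:1](C)C>>COC[C@H:5]1[N:8](C(=O)OC)[N:9]=[N:6][C:1]1(C)C`. Read the left side with care. In the azide, N8 carries the ester group and is bonded to N9, N9 is bonded to N6, and the formal charges are positive on N9 and negative on N6. In the alkene, C5 carries one hydrogen and the methoxymethyl group, C1 carries two methyl groups, and a double bond joins C5 to C1. Now the right side. Two bonds form, N8-C5 and N6-C1. C5-C1 drops to a single bond, and N8-N9 drops to a single bond. No bond is drawn as broken. The drawn product holds a ring of five atoms and no formal charge. Count that ring to be sure: C5, N8, N9, N6, C1. The drawing keeps a double bond between N9 and N6, and the ester group and the ether oxygen stand outside the ring.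

The step drawn here, read from left to right, is a 1,3-dipolar cycloaddition of an azide to an alkene.

Distances and energies have to come from the calculation. Here the level is B3LYP-D3(BJ)/def2-SVP in the gas phase, energies are told in electronic energy and a barrier is measured from the complex of the two partners, save where something else is named. By bond order is meant the Wiberg bond order in the IAO basis. Which distances separate N8 from C5 and N6 from C1 at the opening of the stretch? The point at 2% of the stretch of the path in which the bonds change has an electronic energy at B3LYP-D3(BJ)/def2-SVP in the gas phase of 11.2 kcal/mol above the complex of the two partners, with 2.51 Å for N8-C5 (bond order 0.06), 2.56 Å for N6-C1 (0.06). N8 and N6 are the two ends of the azide chain, and C5 and C1 are the two atoms of the alkene double bond.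

Where, then, does the transition state lie? The transition state is reached at 40% of the stretch of the path in which the bonds change. How high is that saddle point? The calculation finds a barrier that comes to 19.4 kcal/mol above the complex of the two partners, in electronic energy at B3LYP-D3(BJ)/def2-SVP in the gas phase. Beside it stands a barrier that comes to 24.5 kcal/mol above the complex of the two partners, in electronic energy at ωB97M-V/def2-TZVP//B3LYP-D3(BJ)/def2-SVP in the gas phase. How far have N8-C5 and N6-C1 come there, by bond order? The two forming bonds have made 33% of their change in bond order at the transition state, on average: by that measure (under 40% early, over 60% late) it is early; where it lies on the way, in per cent of the stretch, is another measure. Along the path the bonds change in one stage.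

The bonds to watch are still N8-C5 and N6-C1. Press on along the path: what lengths do they reach beyond the saddle point? The point at 73% of the stretch of the path in which the bonds change has an electronic energy at B3LYP-D3(BJ)/def2-SVP in the gas phase of 7.7 kcal/mol above the complex of the two partners, with 1.89 Å for N8-C5 (bond order 0.66), 1.77 Å for N6-C1 (0.74). The path goes on beyond the point at 73% of that stretch: the energy there is still 32.3 kcal/mol above the minimum at the product end of the path. For the step as drawn, the calculation gives a reaction energy of -24.6 kcal/mol between the minima at the two ends of the path, in electronic energy at B3LYP-D3(BJ)/def2-SVP in the gas phase.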